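`c1cc2c(C[CH2:2][N:1]([C:4](=[O:5])[c:3]3c(cccc3)F)[C@H:6]2c2ccc(cc2)C(F)(F)F)s1` The structure begins at the benzene ring bearing a fluorine next to C3, and C3 bonds to the carbonyl carbon C4, which carries O5 and bonds to N1. The motion is a rotation around the bond from carbon to nitrogen in a tertiary amide. The axis is C4-N1, and N1 belongs to a saturated ring fused to a thiophene, where it bonds to the methylene carbon C2 and to the branched carbon C6, which bears a benzene ring with a trifluoromethyl group. Both geometries and energies rest on OrbMol v2 (a neural network potential).

A forecaster received the drawing, the kind of step and a note on the starting form, and no number. It read C4-N1 as a partial double bond, with the nitrogen lone pair spread into the carbonyl, and reasoned that rotation broke this overlap, leaving a pyramidal nitrogen and something close to an ordinary single bond between acyl carbon and amine nitrogen at the saddle point. Taking a simple tertiary amide in the gas phase as its baseline, it judged that the ortho fluorine already held the aryl ring out of the carbonyl plane, so that ring offered little competing donation and did little to lower the barrier. Strain at the branched C6 might ease at the transition state, but the passage of the fluoroaryl ring past the ring substituents offset that gain. The electron-poor aryl group on C6 trimmed the donation from nitrogen and took a little off the barrier. For the end state, it reasoned that C6 left the small oxygen to face the fluoroaryl ring while the unbranched C2 came beside O5. That looked somewhat more crowded, although the twisted ring and the axial aryl group softened the penalty, and it placed the end a little above the start.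

The calculation gives the following account. C6 and C2 trade places: C6 is on the side of O5 at the outset, C2 at the finish. The group joined through C4-C3 turns as well. The torsion O5-C4-N1-C2 is about 170° at the outset, 72° at the top and about 5° at the finish. The dihedral angle O5-C4-N1-C6 is about 0° at the outset, -61° at the top and about -175° at the finish. At the top C6 and C2 straddle the carbonyl plane and lean toward O5. C4-N1 stands at 1.43 Å at the top, against 1.36 Å at the outset and 1.36 Å at the finish. On the axis at the transition state the forecaster said 1.44 Å, which is 0.01 Å too long. At the top the angle sum at N1 comes to about 340°; it is 359° at the outset and 360° at the finish. Barriers count from the first minimum, in gas-phase electronic energy, save where noted. The path passes through a saddle point 19.4 kcal/mol above the start in electronic energy. The path began from a single initial conformer. For the barrier in electronic energy the forecast was 16.5 kcal/mol, 2.9 kcal/mol too low. The thermal correction gives 19.2 kcal/mol as the free energy of activation at 298 K and one atmosphere (Grimme's treatment of low modes). OrbMol v2 approximates ωB97M-V with def2-TZVPD. The end lies 1.3 kcal/mol above the start in electronic energy. On the end minus the start in electronic energy the forecaster named 1.0 kcal/mol, which is 0.3 kcal/mol too low. The free energy of the step at 298 K comes to 0.8 kcal/mol. The profile also contains a barrier of 18.1 kcal/mol in electronic energy for the way back. Just one of the two ways over the top was computed.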